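How high is the barrier when the boryl group moves around this ring, and what does the transition state look like?

Start with what the forecaster could see, and what it could not. It saw the structures, the bonds that change, the level of theory, the medium and what was asked; it saw no number from the calculation. As drawn, the step runs `CC[C:4]1=[CH:5][CH:8]=[CH:1][C@H:3]1[B:7](OC)OC>>CC[C:4]1=[CH:3][C@H:1]([B:7](OC)OC)[CH:8]=[CH:5]1`.

The reactant is a five-membered carbon ring. B7 carries two methoxy groups and is bonded to C3, the saturated ring carbon, and the ethyl group stands on C4. B7-C3 breaks and B7-C1 forms. In the drawing, C3-C4 and C8-C5 each rise to a double bond, while C1-C8 and C5-C4 each drop to a single bond.

As drawn, from left to right, this step is a [1,5]-sigmatropic shift of a boryl group around a cyclopentadiene ring.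

The forecaster reasoned that the empty p orbital on boron would accept density from the ring carbons as the old bond stretched. The forecaster pictured a bridged transition state with boron placed over C1 and C3. The forecaster argued that the two methoxy groups would blunt the Lewis acidity of boron and raise the barrier, but that the shift should still be easy. The forecaster judged the step close to thermoneutral. The forecaster reasoned that the transition state should therefore be nearly symmetric, with boron about equidistant from C1 and C3. Both partial bonds should be stretched well beyond a normal carbon-boron single bond. The forecaster concluded with one figure for the barrier, one length for each partial bond and a central transition state.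

Now to the calculation, and to the energies of the step. Here energies are given in electronic energy at ωB97M-V/def2-TZVP//B3LYP-D3(BJ)/def2-SVP in the gas phase and a barrier is counted from the reactant at its lowest located minimum, unless something else is named. For the overall change the calculation gives a reaction energy that comes to 0.7 kcal/mol between the reactant and the product, each at its lowest located minimum, in electronic energy at ωB97M-V/def2-TZVP//B3LYP-D3(BJ)/def2-SVP in the gas phase. The step has a barrier of 15.7 kcal/mol above the reactant at its lowest located minimum, in electronic energy at ωB97M-V/def2-TZVP//B3LYP-D3(BJ)/def2-SVP in the gas phase. The blind forecast of 18.0 kcal/mol for the barrier in electronic energy above the reactant at its lowest located minimum at ωB97M-V/def2-TZVP//B3LYP-D3(BJ)/def2-SVP in the gas phase was 2.3 kcal/mol too high.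

Next comes the geometry, with the bond that breaks. The optimised structures have a B7-C3 distance of 1.60 Å at the reactant end of the path and a B7-C3 distance of 1.79 Å at the transition state. The forecast of 2.15 Å for B7-C3 was 0.36 Å too long.

On the side of the bond that forms, the path has a B7-C1 distance of 1.80 Å and a B7-C1 distance of 1.60 Å at the product end of the path. The blind forecast of 2.15 Å for B7-C1 at the transition state was 0.35 Å too long.

That leaves the electronic picture of the saddle point, and here charges are IAO charges and bond orders are Wiberg bond orders in the IAO basis, at B3LYP-D3(BJ)/def2-SVP. The two bonds to boron carry a B7-C1 bond order of 0.50 at the transition state and a B7-C3 bond order of 0.51. Two of the ring bonds carry a C3-C4 bond order of 1.28 and a C8-C5 bond order of 1.45. Two further ring bonds carry a C1-C8 bond order of 1.31 and a C5-C4 bond order of 1.42.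

The computed charges include B7 with a charge of 0.50 e at the reactant end of the path and B7 with a charge of 0.50 e at the transition state. Beside them stand C3 with a charge of -0.27 e at the reactant end of the path and C3 with a charge of -0.22 e at the transition state. The path also has C1 with a charge of -0.15 e at the reactant end of the path and C1 with a charge of -0.21 e at the transition state.

How far along the path is the saddle point? B7-C1 has made 53% of its change in bond order, and B7-C3 has made 45% of its change in bond order. The two forming and breaking bonds have made 49% of their change in bond order on average. The blind forecast that the transition state would be central holds: the saddle point is central.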